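The forecaster could see the drawn structures, the list of bonds that change, and the level and medium asked for; no length, charge or energy of the calculation was before it. The reactant `C[Si](C)(C)O/[CH:7]=[CH:1]/[CH2:5][O:6][C:4]#[N:2]` carries a cyanate group on the methylene carbon C5 through O6, and a trimethylsilyloxy group on the alkene carbon C7. The product `C[Si](C)(C)O[C@@H:7]([CH:1]=[CH2:5])[N:2]=[C:4]=[O:6]` has the nitrogen N2 on C7 and a terminal alkene between C1 and C5. Reading one structure against the other, N2-C7 forms and O6-C5 breaks. C1-C7 drops to a single bond, and C5-C1 rises to a double bond. Within the cyanate unit, C4-O6 rises to a double bond, while N2-C4, drawn as a triple bond in the reactant, is a double bond in the isocyanate. The reacting atoms N2, C4, O6, C5, C1 and C7 form a ring of six atoms at the transition state.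

From these structures the forecaster reasoned toward a geometry and a barrier. The forecaster thought that the silyloxy group on C7 would stabilise positive charge developing along the allyl fragment as the carbon-oxygen bond at C5 loosens. It reasoned that the departing cyanate fragment should carry negative charge well, spread toward its nitrogen. The forecaster inferred from both effects a transition state with some ion-pair character, and it expected the cleavage at C5 to run ahead of the bonding at C7. The breaking bond was therefore expected to be clearly stretched, and the forming bond was expected to be still long. The forecaster argued that this uneven timing and the oxygen substituent should bring the barrier below that of an unsubstituted allyl cyanate. It pictured one bond roughly midway through its cleavage and the other only partly made, and it guessed a central transition state.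

The optimised saddle point can be taken bond by bond, beginning with the carbon-oxygen bond. The path starts with O6-C5 measuring 1.51 Å at the reactant end of the path, and the saddle point has O6-C5 measuring 2.00 Å at the transition state. The forecast of 2.00 Å for O6-C5 was exactly right, which counts as a hit. The carbon-nitrogen contact is the other coordinate: the calculation finds N2-C7 measuring 2.74 Å, against N2-C7 measuring 1.46 Å at the product end of the path. On this distance, the blind forecast of 2.30 Å for N2-C7 at the transition state was 0.44 Å too short.

How far has each bond come in electronic terms? Here by bond order is meant the Wiberg bond order in the IAO basis, by charge the IAO charge, at B3LYP-D3(BJ)/def2-SVP. The saddle point shows a bond order of 0.35 for O6-C5 at the transition state and a bond order of 0.08 for N2-C7. The allyl fragment has a bond order of 1.42 for C5-C1 and a bond order of 1.45 for C1-C7; the cyanate unit has a bond order of 1.46 for C4-O6 and a bond order of 2.47 for N2-C4. Expressed as progress, O6-C5 has covered 56% of the way to its product bond order, whereas N2-C7 has covered 8% of the way to its product bond order. In the same terms, at the transition state, N2-C7 is less advanced than O6-C5, and the two forming and breaking bonds have made 32% of their change in bond order on average at the transition state. As to the place of the saddle point on the path, the blind forecast that the transition state would be central does not hold: the saddle point is early.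

The charges can be followed from the reactant end. The nitrogen goes from N2 with a charge of -0.35 e at the reactant end of the path to N2 with a charge of -0.47 e at the transition state. The oxygen goes from O6 with a charge of -0.30 e at the reactant end of the path to O6 with a charge of -0.41 e at the transition state. At the carbon that receives the nitrogen, the calculation has C7 with a charge of 0.13 e at the reactant end of the path and C7 with a charge of 0.20 e at the transition state.

The energies remain. Throughout, energies are given in free energy (low modes after Grimme, 1 M) at ωB97X-D/def2-TZVP//B3LYP-D3(BJ)/def2-SVP in the gas phase, unless something else is named, and a barrier is counted from the minimum at the reactant end of the path. The two ends of the path are separated by a reaction energy in free energy (low modes after Grimme, 1 M) between the minima at the two ends of the path at ωB97X-D/def2-TZVP//B3LYP-D3(BJ)/def2-SVP in the gas phase that comes to -25.6 kcal/mol. A continuum medium acts on the barrier as well: going from the gas phase to the SMD (solvation model based on density) continuum model of toluene at B3LYP-D3(BJ)/def2-SVP, in electronic energy, lowers the barrier, counted from the reactant at its lowest located minimum, by 1.1 kcal/mol. Likewise, going from the gas phase to the SMD (solvation model based on density) continuum model of acetonitrile at B3LYP-D3(BJ)/def2-SVP, in electronic energy, lowers the barrier, counted from the reactant at its lowest located minimum, by 2.2 kcal/mol. The functional matters too, as seen in a barrier of 4.7 kcal/mol in free energy (low modes after Grimme, 1 M) above the minimum at the reactant end of the path at B3LYP-D3(BJ)/def2-SVP in the gas phase. Another functional yields a barrier of 10.5 kcal/mol in free energy (low modes after Grimme, 1 M) above the minimum at the reactant end of the path at M06-2X/def2-TZVP//B3LYP-D3(BJ)/def2-SVP in the gas phase. The reference treatment gives a barrier of 8.4 kcal/mol in free energy (low modes after Grimme, 1 M) above the minimum at the reactant end of the path at ωB97X-D/def2-TZVP//B3LYP-D3(BJ)/def2-SVP in the gas phase. The blind forecast of 20.0 kcal/mol for the barrier in free energy (low modes after Grimme, 1 M) above the minimum at the reactant end of the path at ωB97X-D/def2-TZVP//B3LYP-D3(BJ)/def2-SVP in the gas phase was 11.6 kcal/mol too high.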